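Start with what hangs on the reacting carbons of `C#C[C@H:7]([CH:8]=[CH2:4])[CH2:9][CH:3]=[CH2:1]`. C7 is the only branched carbon: it carries the ethynyl group, a vinyl arm that begins at C8 and ends at C4, and the methylene C9. Beyond C9 comes the second vinyl group, C3 and its terminal partner C1. The two alkene ends C4 and C1 are unsubstituted. To reach `C#C/[CH:7]=[CH:8]/[CH2:4][CH2:1][CH:3]=[CH2:9]`, C4-C1 forms and C7-C9 breaks. C8-C7 rises to a double bond next to the alkyne, and C9-C3 rises to a double bond as well. C4-C8 drops to a single bond, and C3-C1 drops to a single bond. At the transition state the six reacting atoms make a ring, a chair.

The forecaster reasoned that C7 would take on allylic, partly radical-like character at the saddle point. It reasoned that the ethynyl group could steady this by conjugation, so the barrier should come out somewhat under that of the unsubstituted diene. For the reaction energy, the forecaster argued that trading a monosubstituted alkene for a disubstituted one should pay something. It expected conjugation of the new alkene with the alkyne to pay more, and it thought that giving up the branched centre would cost next to nothing.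

Now the energies need a convention: unless something else is named, an energy here is an electronic energy at ωB97M-V/def2-TZVP on geometries from B3LYP-D3(BJ)/def2-SVP in the gas phase, and a barrier is counted from the reactant at its lowest located minimum. For the climb over the chair the calculation finds a barrier of 35.4 kcal/mol in electronic energy above the reactant at its lowest located minimum at ωB97M-V/def2-TZVP//B3LYP-D3(BJ)/def2-SVP in the gas phase. On the height of this climb, the blind forecast of 30.5 kcal/mol for the barrier in electronic energy above the reactant at its lowest located minimum at ωB97M-V/def2-TZVP//B3LYP-D3(BJ)/def2-SVP in the gas phase lies 4.9 kcal/mol under the calculated value. The products come out with a reaction energy in electronic energy between the separate, relaxed molecules of the two sides at ωB97M-V/def2-TZVP//B3LYP-D3(BJ)/def2-SVP in the gas phase that comes to -3.7 kcal/mol. The blind forecast of -7.0 kcal/mol for the reaction energy in electronic energy between the separate, relaxed molecules of the two sides at ωB97M-V/def2-TZVP//B3LYP-D3(BJ)/def2-SVP in the gas phase lies 3.3 kcal/mol under the calculated value.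

The same saddle point can be quoted in other kinds of energy. With vibrations at their lowest level counted in, going from electronic energy to electronic energy with zero-point energy at B3LYP-D3(BJ)/def2-SVP in the gas phase moves the barrier, counted from the reactant at its lowest located minimum, by 0.8 kcal/mol, which counts as about the same. The enthalpy of activation is the gap in heat content between the transition state and the starting material, thermal energy included. Here going from electronic energy to enthalpy at B3LYP-D3(BJ)/def2-SVP in the gas phase lowers the barrier, counted from the reactant at its lowest located minimum, by 1.5 kcal/mol. The harmonic treatment yields a barrier of 36.2 kcal/mol in free energy (harmonic, 1 atm) above the reactant at its lowest located minimum at ωB97M-V/def2-TZVP//B3LYP-D3(BJ)/def2-SVP in the gas phase. Handling the soft vibrations after Grimme leaves a barrier of 35.7 kcal/mol in free energy (low modes after Grimme, 1 atm) above the reactant at its lowest located minimum at ωB97M-V/def2-TZVP//B3LYP-D3(BJ)/def2-SVP in the gas phase. At the other standard state, going from electronic energy to free energy (low modes after Grimme, 1 M) at B3LYP-D3(BJ)/def2-SVP in the gas phase moves the barrier, counted from the reactant at its lowest located minimum, by 0.3 kcal/mol, which counts as about the same.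

The starting point of the count is the remaining choice. Following the path back from the saddle point to where it ends, one gets a barrier of 35.1 kcal/mol in electronic energy above the minimum at the reactant end of the path at ωB97M-V/def2-TZVP//B3LYP-D3(BJ)/def2-SVP in the gas phase.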